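`C[N-:8][N+:5]#[C:2]C(F)(F)F.C[C:7](CO)=[CH2:6]`

Five atoms make up the ring in which everything happens here: C2, N5 and N8 from one partner, C6 and C7 from the other. The first partner is `C[N-:8][N+:5]#[C:2]C(F)(F)F`. It is a chain of three reacting atoms, with C2 carrying the trifluoromethyl group, N5 in the middle with a formal positive charge, and N8 at the other end with a methyl group and a formal negative charge. The second partner is the alkene `C[C:7](CO)=[CH2:6]`. Its C6 is a plain methylene end, and its C7 bears a methyl group and a hydroxymethyl group.

The product is `C[N:8]1[N:5]=[C:2](C(F)(F)F)[CH2:6][C@:7]1(C)CO`, a five-membered ring with two nitrogens side by side. Reading the two drawings against each other gives the list of changes. C2-C6 forms. N8-C7 forms. C2-N5, drawn as a triple bond in the starting material, drops to a double bond. C6-C7, the alkene bond, drops to a single bond. C7 ends up with four different neighbours, so a stereocentre is set in the same step.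

For somebody who wants to use this cycloaddition, a handful of questions remain open. How high is the climb? Where on the way does the top come? How do the two new bonds stand at the top, and how do they stand near the end? Does the whole thing go in one sweep or with a pause in between?

Two conventions come up front. On the bonds, by bond order is meant the Wiberg bond order in the IAO basis. On the energies, what follows is electronic energy at B3LYP-D3(BJ)/def2-SVP in the gas phase wherever nothing else is named, with each barrier counted from the complex of the two partners.

Now walk the path from the reactant end. The thing to watch is the pair of gaps between the ends of the three-atom chain and the two alkene carbons. The calculation finds that 26% into the stretch of the path in which the bonds change, the electronic energy at B3LYP-D3(BJ)/def2-SVP in the gas phase stands at 9.7 kcal/mol above the complex of the two partners; C2-C6 is 2.38 Å long (bond order 0.20), N8-C7 is 2.57 Å long (0.13).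

Where is the top of the hill? In the computed path the transition state comes at 29% of the stretch of the path in which the bonds change, and judged by how far the bond changes have come, the transition state is early. The climb itself comes out as a 9.7 kcal/mol barrier in electronic energy above the complex of the two partners at B3LYP-D3(BJ)/def2-SVP in the gas phase. A second method on the same geometry gives a 12.8 kcal/mol barrier in electronic energy above the complex of the two partners at ωB97M-V/def2-TZVP//B3LYP-D3(BJ)/def2-SVP in the gas phase.

What about the pace of each new bond past the top? For the carbon-carbon contact, C2-C6 reaches half of its change at 45% of the stretch of the path in which the bonds change. For the nitrogen-carbon contact, N8-C7 reaches half of its change at 58% of that stretch. As for a pause on the way, along the path the bonds change in one stage.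

What is left to look at is the product end, where the ring has taken its drawn form and the question is how the two new bonds and the energy stand. According to the computed path, 98% into the stretch of the path in which the bonds change, the electronic energy at B3LYP-D3(BJ)/def2-SVP in the gas phase stands at 46.6 kcal/mol below the complex of the two partners; C2-C6 is 1.54 Å long (bond order 0.99), N8-C7 is 1.69 Å long (0.84).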